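In `C1CC([C:8](=[CH2:6])[CH2:2][N:4]=[N+:7]=[N-:3])C1>>C1CC([C:8]([CH2:6][N:3]=[N+:7]=[N-:4])=[CH2:2])C1`, the bond N3-C6 has to form and the bond N4-C2 has to break. The step drawn here, read from left to right, is a [3,3]-sigmatropic shift of an allylic azide (Winstein rearrangement). The molecules on the two sides of this step are the same, though atoms have changed places: the step is degenerate. In the reactant as drawn, C2 is a methylene carbon joined to N4 and C8, while C6 is the terminal methylene carbon of the double bond to C8. The azide chain runs from N4 through N7 to N3, and its terminal nitrogen N3 is the atom that has to bond to C6. In the drawn product, C2-C8 gains double-bond character and C8-C6 drops to a single bond. The substituent on the central alkene carbon is a four-membered carbon ring, and the atoms of this ring take part in neither bond that has to change.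

How long are N3-C6 and N4-C2 at the saddle point, how far has each bond changed, and where between the two ends of the path does that point lie? The optimised structure has lengths of 2.08 Å for N3-C6 and 2.07 Å for N4-C2 at the transition state, set against N4-C2 measuring 1.48 Å at the reactant end of the path and N3-C6 measuring 1.48 Å at the product end of the path. By bond order is meant the Wiberg bond order in the IAO basis, by charge the IAO charge, at B3LYP-D3(BJ)/def2-SVP. The two reacting bonds of the transition state carry a bond order of 0.38 for N3-C6 at the transition state and a bond order of 0.39 for N4-C2. Within the azide chain there is a bond order of 1.89 for N7-N3 and a bond order of 1.89 for N4-N7, and the allyl carbons show a bond order of 1.43 for C2-C8 and a bond order of 1.44 for C8-C6. N3-C6 stands at 40% of its change in bond order, and N4-C2 stands at 59% of its change in bond order. On average the two forming and breaking bonds stand at 50% of their change in bond order, with a synchronicity of 0.81 at the transition state. As for its place on the path, the transition state is central, and the path runs in one stage.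

What happens to the charge on the two atoms of the new bond? The calculation sets a charge of -0.20 e on N3 at the reactant end of the path beside a charge of -0.30 e on N3 at the transition state. The carbon end shows a charge of -0.30 e on C6 at the reactant end of the path beside a charge of -0.19 e on C6 at the transition state.

How high is the climb, and where does the step end? The setting, unless another is named: electronic energy, ωB97M-V/def2-TZVP//B3LYP-D3(BJ)/def2-SVP, the gas phase, with a barrier measured from the minimum at the reactant end of the path. The step has a barrier that comes to 28.0 kcal/mol above the minimum at the reactant end of the path, in electronic energy at ωB97M-V/def2-TZVP//B3LYP-D3(BJ)/def2-SVP in the gas phase. Its end point comes with a reaction energy that comes to 0.7 kcal/mol between the minima at the two ends of the path, in electronic energy at ωB97M-V/def2-TZVP//B3LYP-D3(BJ)/def2-SVP in the gas phase.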